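`CC(C)/[N:5]=[CH:1]/[CH:8]=[CH:2]\[O:7][C:3](C)=O`

Acetyl group on O7, isopropyl group on N5: those are the substituents at the reacting atoms, and C3 is the acetyl carbon. The step as drawn is `CC(C)/[N:5]=[CH:1]/[CH:8]=[CH:2]\[O:7][C:3](C)=O>>CC(C)[N:5]([C:3](C)=O)/[CH:1]=[CH:8]\[CH:2]=[O:7]`. As drawn, from left to right, this step is a 1,5-shift of an acyl group from oxygen to nitrogen. On the left stands `C[C:3](=O)[O:7]/[CH:2]=[CH:8]\[CH:1]=[N:5]\C(C)C`, one open chain with an enol acetate at one end and an imine at the other. O7 is bonded to C2, C8-C2 is drawn double, C1-C8 single and N5-C1 double. C1, C2 and C8 each carry one hydrogen. O7 and C1 are drawn cis across the double bond between C2 and C8. On the right stands `C[C:3](=O)[N:5](/[CH:1]=[CH:8]\[CH:2]=[O:7])C(C)C`, an enamide with an aldehyde at the end of its chain. N5 now carries three carbons: the acetyl carbon C3, the isopropyl carbon and C1. C2 is the aldehyde carbon, with O7 as its carbonyl oxygen. N5 and C2 are drawn cis across the double bond between C1 and C8. N5-C3 is the new bond, and O7-C3 breaks. C1-C8 rises to a double bond, and C2-O7 rises to a double bond. N5-C1 drops to a single bond, and C8-C2 drops to a single bond. Only the level of the energy changes: the geometries are those of B3LYP-D3(BJ)/def2-SVP; the energies are electronic, in the gas phase; a reaction energy is the difference between the reactant and the product, each at its lowest located minimum. From B3LYP/def2-SVP to B3LYP-D3(BJ)/def2-SVP this step's reaction energy goes from 0.1 kcal/mol to -5.3 kcal/mol, a shift of -5.4 kcal/mol; the reaction energy's sign turns between the two levels. In this class, with 156 steps counted, shifts run from -5.6 kcal/mol to -1.0 kcal/mol in eight cases of ten, with a median of -2.9 kcal/mol; this step, one of those counted, lies inside that span. Given a further step of the class, the estimate of the reaction energy at B3LYP-D3(BJ)/def2-SVP is the value at B3LYP/def2-SVP less 2.9 kcal/mol, allowing 2.7 kcal/mol (how far the span above reaches from its median); the margin tells how well the one level can stand in for the other in this class, not how accurate either is. Applied to this step, the rule turns 0.1 kcal/mol into -2.8 kcal/mol (less 2.9 kcal/mol); at B3LYP-D3(BJ)/def2-SVP the calculation gives -5.3 kcal/mol, a gap of 2.5 kcal/mol, inside the margin.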